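Which bonds have to be made and broken in `O=[N+]([O-])c1cccc([N+:6]([CH-:2][CH:1]=[CH2:4])=[CH2:9])c1>>O=[N+]([O-])c1cccc([N:6]2[CH:2]=[CH:1][CH2:4][CH2:9]2)c1`? One bond forms, C9-C4, and none has to be broken as drawn. N6-C9 drops to a single bond, and C1-C4 drops to a single bond as well. C2-C1 rises to a double bond. The drawn product carries a five-membered ring, and the nitro group on the benzene ring is drawn alike on both sides. The step drawn here, read from left to right, is a 1,5-electrocyclisation of a C-vinyl azomethine ylide.

A sceptic needs to know what a number called the barrier refers to before quoting it. How high is the saddle point between these two ends? Which energy is meant by that height, and does the answer move with the choice of method?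

The level is ωB97M-V/def2-TZVP//B3LYP-D3(BJ)/def2-SVP in the gas phase and the energies are given in electronic energy, unless something else is named; a barrier is counted from the reactant at its lowest located minimum. On that convention the calculation finds a barrier in electronic energy above the reactant at its lowest located minimum at ωB97M-V/def2-TZVP//B3LYP-D3(BJ)/def2-SVP in the gas phase that comes to 7.0 kcal/mol.

What does vibration at its zero point do to that figure? The step then shows a barrier in electronic energy with zero-point energy above the reactant at its lowest located minimum at ωB97M-V/def2-TZVP//B3LYP-D3(BJ)/def2-SVP in the gas phase that comes to 7.3 kcal/mol. The enthalpy of activation is the difference in enthalpy between the saddle point and the reactant, with the thermal and zero-point terms included. Here the computed step has a barrier in enthalpy above the reactant at its lowest located minimum at ωB97M-V/def2-TZVP//B3LYP-D3(BJ)/def2-SVP in the gas phase that comes to 6.7 kcal/mol.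

Free energy is the next thing to ask about, and the harmonic treatment comes as the plain case. It gives a barrier in free energy (harmonic, 1 atm) above the reactant at its lowest located minimum at ωB97M-V/def2-TZVP//B3LYP-D3(BJ)/def2-SVP in the gas phase that comes to 8.3 kcal/mol. Seen from the functional of the geometry, going from electronic energy to free energy (harmonic, 1 atm) at B3LYP-D3(BJ)/def2-SVP in the gas phase raises the barrier, counted from the reactant at its lowest located minimum, by 1.3 kcal/mol. What happens when the low modes are treated differently? The answer is a barrier in free energy (low modes after Grimme, 1 atm) above the reactant at its lowest located minimum at ωB97M-V/def2-TZVP//B3LYP-D3(BJ)/def2-SVP in the gas phase that comes to 8.1 kcal/mol. And the standard state? With the other standard state the harmonic treatment has a barrier in free energy (harmonic, 1 M) above the reactant at its lowest located minimum at ωB97M-V/def2-TZVP//B3LYP-D3(BJ)/def2-SVP in the gas phase that comes to 8.3 kcal/mol. The low-mode treatment at that standard state has a barrier in free energy (low modes after Grimme, 1 M) above the reactant at its lowest located minimum at ωB97M-V/def2-TZVP//B3LYP-D3(BJ)/def2-SVP in the gas phase that comes to 8.1 kcal/mol.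

How much of all this belongs to the method, with the structures left alone? Keeping the structures of the saddle point and of the minima on both sides as B3LYP-D3(BJ)/def2-SVP gave them, the barrier in electronic energy above the reactant at its lowest located minimum in the gas phase is 8.5 kcal/mol at B3LYP-D3(BJ)/def2-SVP, 7.5 kcal/mol at PBE0-D3(BJ)/def2-SVP, 7.9 kcal/mol at ωB97X-D/6-311+G(d,p) and 7.0 kcal/mol at ωB97M-V/def2-TZVP. Against the functional of the geometry, in electronic energy in the gas phase, the change from B3LYP-D3(BJ)/def2-SVP to ωB97X-D/6-311+G(d,p)//B3LYP-D3(BJ)/def2-SVP moves the barrier, counted from the reactant at its lowest located minimum, by 0.6 kcal/mol, which counts as about the same.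

Where does the step lead? The path has a -45.6 kcal/mol reaction energy in electronic energy between the minima at the two ends of the path at B3LYP-D3(BJ)/def2-SVP in the gas phase. The step has a -50.4 kcal/mol reaction energy in electronic energy between the minima at the two ends of the path at ωB97M-V/def2-TZVP//B3LYP-D3(BJ)/def2-SVP in the gas phase.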